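`F[B-:5](F)([CH2:7][CH:9]=[CH2:8])[N+:2](Cc1ccco1)=[CH2:3]`

C8-C3 forms and C7-B5 breaks in this reaction: `F[B-:5](F)([CH2:7][CH:9]=[CH2:8])[N+:2](Cc1ccco1)=[CH2:3]>>F[B:5](F)[N:2](Cc1ccco1)[CH2:3][CH2:8][CH:9]=[CH2:7]`.

The step drawn here, read from left to right, is a transfer of the allyl group from boron to the imine carbon within the adduct of an allylborane with an imine, over a ring of six, giving an aminoborane.

What is the reactant? The molecule `[CH2:8]=[CH:9][CH2:7][B-:5](F)(F)[N+:2](=[CH2:3])Cc1ccco1` has two formal charges, minus on B5 and plus on N2. B5 carries two fluorines, N2 and the allyl group, which is joined to it through C7. N2 carries a furan ring through a methylene group and stands in a double bond to C3, a methylene end. The allyl group has its double bond between C9 and C8, with C8 as its methylene end.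

What is the product? The molecule `[CH2:7]=[CH:9][CH2:8][CH2:3][N:2](Cc1ccco1)[B:5](F)F` has no formal charges. B5 carries two fluorines and N2, and has three neighbours. N2 also has three neighbours: B5, C3 and the methylene group of the furan side chain. From N2 an open chain runs through C3, C8 and C9 to C7, a methylene end.

What becomes of the double bonds? N2-C3 drops to a single bond. C8-C9 drops to a single bond. C9-C7 rises to a double bond.

All barriers rest on electronic energies from B3LYP-D3(BJ)/def2-SVP; the structures are the gas-phase ones throughout, and a solvent model is laid on them in single-point calculations; the zero of every barrier is the reactant at its lowest located minimum. From the gas phase to a conductor-like polarizable continuum model of toluene this step's barrier goes from 5.0 kcal/mol to 6.2 kcal/mol, and the shift is +1.2 kcal/mol. With 81 steps of this class counted, a median shift of +1.2 kcal/mol is found, and a span of +0.5 kcal/mol to +1.8 kcal/mol for eight of ten; this step belongs to those counted and lies within that span. Should a further step of the class come up, the estimate of the barrier in the conductor-like model of toluene is the value in the gas phase plus 1.2 kcal/mol, in most cases within 0.7 kcal/mol, the span's greatest distance from the median; the margin takes up the spread of the shift: how near a continuum model comes to a real solvent is another matter; at 0.7 kcal/mol the margin is over half of the median's 1.2 kcal/mol: the rule says which way the barrier shifts rather than how far. For the step at hand, 5.0 kcal/mol plus 1.2 kcal/mol gives 6.2 kcal/mol, the very value computed in the conductor-like model of toluene, to the tenth; with nothing added the gap would be 1.2 kcal/mol.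

How often such an estimate holds was counted on some computed cases of the class; for further cases it may hold less often.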